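The forecaster saw only the drawn structures, the list of bonds that change, the level and the medium; no energy, no length and no bond order of the calculation was available to it. The reaction is `C=[CH:8][N@@H+:5]([C@H](C)N)[C-:4]=[CH2:6]>>C=[CH:8][C:4](=[CH2:6])[NH:5]C(C)N`. In the reactant `[CH2:6]=[C-:4][N@@H+:5]([CH:8]=C)[C@H](C)N` the nitrogen N5 carries a formal positive charge and four substituents: a hydrogen, the aminoethyl group, the vinyl group that begins at C8, and the carbon C4, which is drawn with a formal negative charge and is doubly bonded to the methylene carbon C6. In the product `C=[CH:8][C:4](=[CH2:6])[NH:5]C(C)N` no formal charges remain. The vinyl group has moved from nitrogen to the neighbouring carbon: C4-C8 forms, and N5-C8 breaks. The atoms C4, N5 and C8 are the three centres among which the shift takes place.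

From these structures the forecaster reasoned that the reactant is a high-energy species with a poorly stabilised carbanion next to the charged nitrogen. It reasoned that the product should be the more stable side by a wide margin, since the charges are quenched, a carbon-carbon bond is made and conjugation is gained. The forecaster concluded that the transition state should therefore come early. The new bond was expected to be still long at that point, and the breaking bond was expected to be stretched only somewhat from its normal length. The forecaster pictured a tight triangular arrangement of the three centres. It thought that the unsaturated migrating carbon could take up the incoming carbanion at a smaller cost than a saturated carbon would. The forecaster judged that the cost of the triangle and the poorly stabilised anion would be balanced against the thermodynamic pull, so that the barrier should be of middling height.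

The geometry comes before the energies. At the start of the path the optimised structure has an N5-C8 distance of 1.44 Å at the reactant end of the path. The saddle point shows a C4-C8 distance of 1.73 Å at the transition state, to be set beside a C4-C8 distance of 1.48 Å at the product end of the path. For the forming bond, the blind forecast of 2.05 Å for C4-C8 at the transition state came out 0.32 Å too long. The bond to nitrogen has an N5-C8 distance of 1.55 Å. The forecast of 1.80 Å for N5-C8 came out 0.25 Å too long.

How far each bond has come is a question of bond orders, and here the bond orders are of Wiberg's kind, in the IAO basis and the charges are IAO charges, at B3LYP-D3(BJ)/def2-SVP. In these terms C4-C8 stands at 55% of its change in bond order at the transition state, and N5-C8 stands at 23% of its change in bond order. Over both bonds, on average the two forming and breaking bonds stand at 39% of their change in bond order. On the place of the saddle point along the path: the blind forecast that the transition state would be early holds: the saddle point is early.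

The energies need a convention: barriers are counted from the minimum at the reactant end of the path; unless something else is named they are given in electronic energy, in the gas phase, at ωB97M-V/def2-TZVP//B3LYP-D3(BJ)/def2-SVP. The shift from nitrogen to carbon ends with a reaction energy in electronic energy between the minima at the two ends of the path at ωB97M-V/def2-TZVP//B3LYP-D3(BJ)/def2-SVP in the gas phase that comes to -62.8 kcal/mol. The climb to the saddle point is found as a barrier of 32.1 kcal/mol in electronic energy above the minimum at the reactant end of the path at ωB97M-V/def2-TZVP//B3LYP-D3(BJ)/def2-SVP in the gas phase. As to its height, the blind forecast of 18.0 kcal/mol for the barrier in electronic energy above the minimum at the reactant end of the path at ωB97M-V/def2-TZVP//B3LYP-D3(BJ)/def2-SVP in the gas phase came out 14.1 kcal/mol too low.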